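Question: for the rearrangement `N/[C:2](O)=[C:4](/N)[CH2:7][C:3](=O)O>>N[C:2](O)([C:3](=O)O)[C:4](N)=[CH2:7]`, what does a forecast from the structures alone say about the barrier, the two partial bonds and the place of the transition state, and what does the calculation say to each item?

The forecaster could see the two drawn structures, the list of bonds that change, and the level and medium that were asked for. It could see no energy, no length and no bond order. The reactant `N/[C:2](O)=[C:4](/N)[CH2:7][C:3](=O)O` carries a carboxyl group whose carbon C3 is attached to the methylene carbon C7. C7 is joined to C4, and C4 is joined by a double bond to C2. C4 bears an amino group, and C2 bears an amino group and a hydroxyl group. In the product `[CH2:7]=[C:4](N)[C:2](N)(O)[C:3](=O)O` the carboxyl carbon stands on C2. So C3-C2 forms and C7-C3 breaks. In the drawn structures C2-C4 drops to a single bond and C7-C4 rises to a double bond. The reacting atoms C2, C4, C7 and C3 make up a ring of four atoms at the transition state.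

The forecaster pictured the carboxyl group travelling across the three-carbon frame of C7, C4 and C2, and it pictured C3 as partly bonded to both end carbons on the way. The forecaster reasoned that such a migration of carbon would be difficult, because the migrating carbon should have to keep contact with both ends. The forecaster judged the carboxyl group to be a poor migrating group, since its carbon was thought to be short of electrons and to have no lone pair to support the bridge; this reasoning is probably mistaken, as an electron-poor carbonyl carbon can support the bridge by accepting electrons from the frame. The forecaster thought that the amino groups and the hydroxyl group would feed electron density into the frame, and it expected some relief of the barrier from that. The forecaster expected both partial bonds to be stretched well beyond ordinary single bonds. It expected the forming bond to be the longer of the two, because the step was thought to climb in energy, but this reasoning runs Hammond's postulate backwards: a climb in energy favours a later transition state, with a shorter forming bond. To the forecaster the transition state should be central.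

Now the calculation, beginning with the geometry. For the forming bond the optimised saddle point has C3-C2 at 1.73 Å at the transition state, against C3-C2 at 1.54 Å at the product end of the path. On this distance, the blind forecast of 2.20 Å for C3-C2 at the transition state is 0.47 Å longer than the calculated value. The bond that is given up starts with C7-C3 at 1.51 Å at the reactant end of the path, and the saddle point has C7-C3 at 1.76 Å at the transition state. The forecast of 2.05 Å for C7-C3 is 0.29 Å longer than the calculated value.

How far have the bonds come at that point? A convention is needed here: by bond order is meant the Wiberg bond order in the IAO basis, by charge the IAO charge, at B3LYP-D3(BJ)/def2-SVP. The two bonds to the carboxyl carbon show a C3-C2 bond order of 0.65 at the transition state and a C7-C3 bond order of 0.65. Counted as progress, C3-C2 has made 73% of its change in bond order, while C7-C3 has made 33% of its change in bond order. In the frame the calculation finds a C7-C4 bond order of 1.11 and a C2-C4 bond order of 1.01. For the pair of bonds to C3, the two forming and breaking bonds have made 53% of their change in bond order on average. Regarding the place of the saddle point on the path, the blind forecast that the transition state would be central holds: the saddle point is central.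

What remains is the height. For what comes next, energies are given in electronic energy at M06-2X/def2-TZVP//B3LYP-D3(BJ)/def2-SVP in the gas phase, unless something else is named, and a barrier is counted from the minimum at the reactant end of the path. The two ends of the path are separated by a reaction energy of 2.5 kcal/mol in electronic energy between the minima at the two ends of the path at M06-2X/def2-TZVP//B3LYP-D3(BJ)/def2-SVP in the gas phase. The climb to the four-membered saddle point comes out as a barrier in electronic energy above the minimum at the reactant end of the path at M06-2X/def2-TZVP//B3LYP-D3(BJ)/def2-SVP in the gas phase that comes to 57.5 kcal/mol. Set against this number, the blind forecast of 46.0 kcal/mol for the barrier in electronic energy above the minimum at the reactant end of the path at M06-2X/def2-TZVP//B3LYP-D3(BJ)/def2-SVP in the gas phase lies 11.5 kcal/mol under the calculated value.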